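`CCOC(=O)[C@H](C)[c:2]1[n:3][s:7][c:8](=O)[o:9]1`

The ring carbon C2 carries the side chain, a stereogenic carbon that bears a hydrogen, a methyl group and an ethyl ester group. Within the five-membered ring, C2 has N3 and O9 as neighbours; N3 is bonded to S7, and O9 to C8, the carbonyl carbon that closes the ring through S7. The ester group and the stereogenic carbon stand outside the bonds that change. The reaction as drawn is `CCOC(=O)[C@H](C)[c:2]1[n:3][s:7][c:8](=O)[o:9]1>>CCOC(=O)[C@H](C)[C:2]#[N+:3][S-:7].O=[C:8]=[O:9]`. As drawn, from left to right, this step is a loss of carbon dioxide from a 1,3,4-oxathiazol-2-one to a nitrile sulfide. Two bonds break, C2-O9 and S7-C8. The drawn product has a triple bond between C2 and N3, a positive formal charge on N3 and a negative one on S7, and C8 leaves with O9 and the carbonyl oxygen as carbon dioxide.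

The open questions concern one saddle point: how high is it, in which kind of energy, and counted from where? For what comes next, the level is ωB97M-V/def2-TZVP//B3LYP-D3(BJ)/def2-SVP in the gas phase and the energies are given in electronic energy, unless something else is named; a barrier is counted from the reactant at its lowest located minimum. In the calculation, this step has a 39.5 kcal/mol barrier in electronic energy above the reactant at its lowest located minimum at ωB97M-V/def2-TZVP//B3LYP-D3(BJ)/def2-SVP in the gas phase.

That figure is the starting point for the other kinds of energy. Zero-point energy is the vibrational energy that a molecule keeps even in its lowest vibrational state. Once it enters, the step has a 37.4 kcal/mol barrier in electronic energy with zero-point energy above the reactant at its lowest located minimum at ωB97M-V/def2-TZVP//B3LYP-D3(BJ)/def2-SVP in the gas phase. Going from electronic energy to electronic energy with zero-point energy at B3LYP-D3(BJ)/def2-SVP in the gas phase lowers the barrier, counted from the reactant at its lowest located minimum, by 2.1 kcal/mol. What figure belongs to the enthalpy? The step has a 37.9 kcal/mol barrier in enthalpy above the reactant at its lowest located minimum at ωB97M-V/def2-TZVP//B3LYP-D3(BJ)/def2-SVP in the gas phase. Going from electronic energy to enthalpy at B3LYP-D3(BJ)/def2-SVP in the gas phase lowers the barrier, counted from the reactant at its lowest located minimum, by 1.6 kcal/mol. And what figure belongs to the free energy? The harmonic count comes to a 36.8 kcal/mol barrier in free energy (harmonic, 1 atm) above the reactant at its lowest located minimum at ωB97M-V/def2-TZVP//B3LYP-D3(BJ)/def2-SVP in the gas phase. Going from electronic energy to free energy (harmonic, 1 atm) at B3LYP-D3(BJ)/def2-SVP in the gas phase lowers the barrier, counted from the reactant at its lowest located minimum, by 2.8 kcal/mol. What does the treatment of low modes do to that figure? This count comes to a 36.9 kcal/mol barrier in free energy (low modes after Grimme, 1 atm) above the reactant at its lowest located minimum at ωB97M-V/def2-TZVP//B3LYP-D3(BJ)/def2-SVP in the gas phase. Going from electronic energy to free energy (low modes after Grimme, 1 atm) at B3LYP-D3(BJ)/def2-SVP in the gas phase lowers the barrier, counted from the reactant at its lowest located minimum, by 2.7 kcal/mol.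

The standard state is the next setting to vary. The harmonic count then stands at a 36.8 kcal/mol barrier in free energy (harmonic, 1 M) above the reactant at its lowest located minimum at ωB97M-V/def2-TZVP//B3LYP-D3(BJ)/def2-SVP in the gas phase. The count with the treated low modes stands at a 36.9 kcal/mol barrier in free energy (low modes after Grimme, 1 M) above the reactant at its lowest located minimum at ωB97M-V/def2-TZVP//B3LYP-D3(BJ)/def2-SVP in the gas phase.

From where does the count start? The path itself offers a second starting point, and from there the step has a 39.5 kcal/mol barrier in electronic energy above the minimum at the reactant end of the path at ωB97M-V/def2-TZVP//B3LYP-D3(BJ)/def2-SVP in the gas phase.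

Where does the step lead? The path ends with a 9.8 kcal/mol reaction energy in electronic energy between the minima at the two ends of the path at B3LYP-D3(BJ)/def2-SVP in the gas phase. The step has an 18.7 kcal/mol reaction energy in electronic energy between the minima at the two ends of the path at ωB97M-V/def2-TZVP//B3LYP-D3(BJ)/def2-SVP in the gas phase.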